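The first thought on seeing the structures goes to the reacting atoms: `C[Se@:4](=[O:2])[C@@:1](C)(Cc1c(F)c(F)c(F)c(F)c1F)[CH3:8]>>C[Se:4][OH:2].C[C:1](Cc1c(F)c(F)c(F)c(F)c1F)=[CH2:8]`.

As drawn, from left to right, this step is a selenoxide syn elimination.

Se4 carries a methyl group, the oxygen O2 and the carbon C1. C1 in turn carries a methyl group, the methyl carbon C8 and a methylene that leads to the pentafluorophenyl ring. In the drawing H8-O2 forms, H8-C8 breaks and C1-Se4 breaks, while C8-C1 rises to a double bond and Se4-O2 drops to a single bond. The two products are a selenium compound with a new hydroxyl group and a terminal alkene.

The forecaster pictured O2 reaching across to H8 on C8 in one concerted motion. It reasoned that no charged intermediates would appear. The forecaster argued that the groups present should make the step easy. C1 was thought to be a fully substituted centre whose bond to selenium would lengthen readily. The forecaster reasoned that selenium would form a long, easily stretched bond to carbon. The polarized selenium-oxygen unit should have a basic oxygen that would take the proton willingly. The forecaster judged that the new alkene would be neither especially stabilized nor destabilized. It assumed that the methylene would insulate C1 from the ring and leave only a mild inductive effect. From these points the forecaster inferred a facile elimination.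

For the geometry, the forecaster expected the hydrogen to stand roughly midway between C8 and O2. It reasoned that the H8-C8 bond would be stretched further than the forming H8-O2 bond would be compressed. The forecaster concluded that the transition state would be central.

The calculation begins with the energies. Unless something else is named, an energy here is a free energy (low modes after Grimme, 1 M) at ωB97M-V/def2-TZVP on geometries from B3LYP-D3(BJ)/def2-SVP in the gas phase and a barrier is counted from the minimum at the reactant end of the path. For the elimination of `C[Se@](=O)C(C)(C)Cc1c(F)c(F)c(F)c(F)c1F` the calculation gives a barrier of 22.2 kcal/mol at ωB97M-V/def2-TZVP//B3LYP-D3(BJ)/def2-SVP in the gas phase, in free energy (low modes after Grimme, 1 M), above the minimum at the reactant end of the path. The blind forecast of 19.0 kcal/mol for the barrier in free energy (low modes after Grimme, 1 M) above the minimum at the reactant end of the path at ωB97M-V/def2-TZVP//B3LYP-D3(BJ)/def2-SVP in the gas phase proved 3.2 kcal/mol too low. The step to `C[Se]O` and `C=C(C)Cc1c(F)c(F)c(F)c(F)c1F` comes with a reaction energy of -7.5 kcal/mol at ωB97M-V/def2-TZVP//B3LYP-D3(BJ)/def2-SVP in the gas phase, in free energy (low modes after Grimme, 1 M), between the minima at the two ends of the path.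

The next question is the form of the path and the motion across its summit. The path has a single stage, and its saddle point has a single imaginary frequency of 906i cm-1. In that motion, H8-O2 makes up 56% of the stretching of the three forming and breaking bonds in the imaginary mode and H8-C8 makes up 44% of the stretching of the three forming and breaking bonds in the imaginary mode. The selenium end takes its part as well: C1-Se4 makes up 1% of the stretching of the three forming and breaking bonds in the imaginary mode. The four atoms of the transfer and the leaving selenium are described by an angle H8-C8-C1-Se4 of 6° at the transition state.

The distances follow the three bonds one by one. The bond that gives up the hydrogen appears in the optimised structures with H8-C8 at 1.10 Å at the reactant end of the path and with H8-C8 at 1.29 Å at the transition state. The forecast of 1.40 Å for H8-C8 proved 0.11 Å too long. On the oxygen side the path ends with H8-O2 at 0.97 Å at the product end of the path and passes through H8-O2 at 1.33 Å at the transition state. The forecast of 1.25 Å for H8-O2 proved 0.08 Å too short, which counts as a hit. The bond to selenium is the remaining distance, with C1-Se4 at 2.05 Å at the reactant end of the path and C1-Se4 at 2.57 Å at the transition state.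

Charges come next, and each atom is read at both points. By bond order is meant the Wiberg bond order in the IAO basis, by charge the IAO charge, at B3LYP-D3(BJ)/def2-SVP. The selenium and oxygen pair starts with Se4 with a charge of 1.05 e at the reactant end of the path and O2 with a charge of -0.87 e. The same pair then has Se4 with a charge of 0.67 e at the transition state and O2 with a charge of -0.72 e. The transferred hydrogen appears as H8 with a charge of 0.16 e at the reactant end of the path and then as H8 with a charge of 0.23 e at the transition state. The two carbons of the new alkene start with C8 with a charge of -0.40 e at the reactant end of the path and C1 with a charge of -0.07 e. They then have C8 with a charge of -0.44 e at the transition state and C1 with a charge of 0.06 e.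

Bond orders give the remaining measure of the structure at the summit. The calculation has a bond order of 0.37 for H8-O2, a bond order of 0.53 for H8-C8 and a bond order of 0.39 for C1-Se4. The bond order of C1-Se4 at the transition state, 0.39, is smaller than that of H8-C8, 0.53. The carbon skeleton of the alkene shows a bond order of 1.31 for C8-C1 at the transition state.

How far has each bond come? H8-O2 has made 43% of its change in bond order, H8-C8 has made 45% of its change in bond order, and C1-Se4 has made 50% of its change in bond order. The three forming and breaking bonds have made 46% of their change in bond order on average. Along the path H8-C8 and H8-O2 change together. At the transition state, H8-C8 and H8-O2 are about equally far along. At the transition state, C1-Se4 and H8-C8 are about equally far along. Across the three bonds the calculation finds a synchronicity of 0.96 at the transition state. The blind forecast that the transition state would be central holds: the transition state is central.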